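`C[C@@:1]1(c2ccc(C#N)cc2)[CH2:5][C:3](=O)[O:4]1`

C1 bears a methyl group and a benzene ring, and the para position of that benzene ring, counted from C1, carries a cyano group. C1 is also joined to two further atoms: C5, a methylene carbon with two hydrogens, and O4, an oxygen. C3 is a carbonyl carbon. It is joined to C5 and to O4, and it carries a second oxygen through a double bond. The cyano group is attached to none of these atoms, and the benzene ring stands between it and C1.

Read as a whole, the reactant `C[C@@]1(c2ccc(C#N)cc2)CC(=O)O1` is a cyclic ester with a four-membered ring that holds three carbons and one oxygen. The molecule has one stereocentre, the ring carbon with four different substituents: the methyl group, the benzene ring, the ring oxygen and the ring methylene.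

The reaction is `C[C@@:1]1(c2ccc(C#N)cc2)[CH2:5][C:3](=O)[O:4]1>>C[C:1](c1ccc(C#N)cc1)=[CH2:5].O=[C:3]=[O:4]`. In this step C5-C3 breaks and C1-O4 breaks, so the ring comes apart into two molecules. In the same step C5-C1 rises to a double bond and O4-C3 rises to a double bond.

One product is the alkene `[CH2:5]=[C:1](C)c1ccc(C#N)cc1`. In it C1 keeps the methyl group and the benzene ring, and C5 keeps its two hydrogens as a terminal methylene group. The cyano group stays in the para position of the benzene ring. C1 now has three neighbours, and the alkene has no stereocentre. The other product is carbon dioxide, `O=[C:3]=[O:4]`, with C3 at its centre, flanked by O4 and the former carbonyl oxygen.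

For this reaction's class there is a card, counted over 30 reactions that we computed ourselves; as drawn, each is a loss of carbon dioxide from a beta-lactone ([2+2] cycloreversion to an alkene), and each has a path that joins its two ends; all of them start from a 4,4-disubstituted beta-lactone, and vary in the group on the ring carbon of the beta-lactone that bears the ring oxygen and a methyl group. A barrier counts from the minimum at the reactant end of the path; all energies are electronic, at ωB97M-V/def2-TZVP//B3LYP-D3(BJ)/def2-SVP in the gas phase. On the card the middle eight tenths of the barriers run from 36.6 kcal/mol to 41.0 kcal/mol, around a median of 38.9 kcal/mol. As an estimate for a member left out, the median of the others has a mean absolute error of 1.5 kcal/mol; for 70% of the members it lies within two kcal/mol. Made without this reaction, the estimate is 38.9 kcal/mol. Calculated, the barrier is 39.2 kcal/mol. That lies inside the span of the card's middle eight tenths. The estimate missed by 0.3 kcal/mol, too low; that is smaller than the card's mean error of 1.5 kcal/mol. At the saddle point, for C5-C3 eight of ten of the card's reactions have 1.69 Å to 1.76 Å, the card estimates 1.73 Å, and the calculation gives 1.73 Å; for C1-O4 eight of ten of the card's reactions have 2.18 Å to 2.29 Å, the card estimates 2.23 Å, and the calculation gives 2.22 Å. Judged by how far the bond changes have come, the transition state is central.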